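`CC[S@@+:7]([CH2:2][CH3:9])[CH-:5]C(C)(C)C`

H9-C5 has to be made, and H9-C9 and C2-S7 have to be broken, in `CC[S@@+:7]([CH2:2][CH3:9])[CH-:5]C(C)(C)C>>[CH2:9]=[CH2:2].CC[S:7][CH2:5]C(C)(C)C`. As drawn, from left to right, this step is an alpha',beta elimination of a free sulfonium ylide over five centres, the ylide carbon taking the beta hydrogen, giving an alkene and a sulfide. The reactant is a single molecule, a sulfonium ylide: S7 carries the formal positive charge and three carbon substituents, and C5, directly bonded to S7, carries the formal negative charge. One substituent at S7 is the ethyl group made of C2 and C9, with C2 bonded to S7 and C9 a methyl carbon that has H9 among its three hydrogens. A second ethyl group on S7 bears no labels. C5 has one hydrogen and a tert-butyl group. C9-C2 rises to a double bond. The product side holds two separate molecules. One is ethene, made of C9 and C2, each a methylene carbon. The other is a neutral sulfide, in which S7 has two carbon neighbours, the unlabelled ethyl group and C5. In the sulfide, C5 is a methylene carbon between S7 and the tert-butyl group, and H9 is one of its two hydrogens. A reaction energy is the difference between the separate, relaxed molecules of the two sides; the comparison is of electronic energies in the gas phase; one set of geometries, optimised at B3LYP-D3(BJ)/def2-SVP, serves both levels. This step's reaction energy reads -29.6 kcal/mol at B3LYP-D3(BJ)/def2-SVP and -28.5 kcal/mol at ωB97M-V/def2-TZVP; that is a shift of +1.1 kcal/mol. Among the 50 steps counted for this class, the shift has its median at +3.0 kcal/mol; +0.4 kcal/mol to +4.4 kcal/mol holds eight of ten; this step, one of those counted, lies inside that span. For a further step in this class, its reaction energy at B3LYP-D3(BJ)/def2-SVP plus 3.0 kcal/mol stands for the one at ωB97M-V/def2-TZVP, give or take 2.6 kcal/mol, as far as that span reaches from the median; the margin tells how well the one level can stand in for the other in this class, not how accurate either is. For this step the rule yields -29.6 kcal/mol plus 3.0 kcal/mol, that is -26.6 kcal/mol, against -28.5 kcal/mol at ωB97M-V/def2-TZVP, a gap of 1.9 kcal/mol, inside the margin.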